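Student: How do I get from these two drawings to the barrier and to the two partial bond lengths at the saddle point?

Here is the problem as it is set. The reaction is `C=[C:3]1C[CH:5]=[C:6](O)[O:9]1>>C=[C:3]1C[CH:5]1[C:6](O)=[O:9]`. Wanted are the barrier and the lengths of the forming and the breaking bond at the transition state. On the convention: unless something else is named, an energy here is an electronic energy at B3LYP-D3/TZVP in the gas phase, and a barrier is counted from the reactant as the data set optimised it on its own. The saddle point and the energies, at B3LYP-D3/TZVP, come from the RGD1 data set, which assigned the saddle point to this reaction with a trained classifier and reports no path followed from it at a DFT level; ours, on the data set's geometries, are the bond orders and charges, at B3LYP-D3(BJ)/def2-SVP.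

Let us read the drawings. The reactant is a ring of five atoms. In it C3 carries a methylene group outside the ring and is bonded to the ring oxygen O9. O9 is bonded to C6, which bears a hydroxyl group and is drawn with a double bond to C5. A ring methylene group joins C5 and C3. In the product C3, that methylene carbon and C5 make a ring of three atoms, and C6 hangs on C5 as the carbon of a carboxylic acid group. So C3-C5 forms and C3-O9 breaks. In the drawings C6-O9 rises to a double bond and C6-C5 drops to a single bond. The reacting atoms C3, C5, C6 and O9 form a ring of four atoms at the transition state.

What would one expect from that alone? The forecaster reasoned that a shift of C3 from oxygen to carbon through four centres is poorly matched in orbital terms. It reasoned that the saddle point should therefore be polarised, and that it would look like a carboxylate and an allyl fragment kept close to each other, but it mistook the fragments: a polar break of C3-O9 would give the enolate of a carboxylic acid and a vinyl cation at C3. Both partial bonds were expected to be long, and the oxygen was expected to leave C3 before the carbon-carbon bond is made. The forecaster thought that the awkward four-centre arrangement should set the barrier, and that the barrier should be high.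

Now the lengths. The calculation gives C3-C5 at 2.17 Å and C3-O9 at 2.26 Å at the transition state. On the forming bond: the forecast of 2.15 Å for C3-C5 was 0.02 Å too short, which counts as a hit. On the breaking bond: the forecast of 1.95 Å for C3-O9 was 0.31 Å too short.

How far has each bond changed in this one picture? A word on the measures: the bond orders are of Wiberg's kind, in the IAO basis and the charges are IAO charges, at B3LYP-D3(BJ)/def2-SVP on the data set's geometries. The calculation gives a C3-C5 bond order of 0.34 at the transition state and a C3-O9 bond order of 0.22. In shares of the change: C3-C5 has made 34% of its change in bond order, and C3-O9 has made 78% of its change in bond order. The two bonds that only change their order show a C6-O9 bond order of 1.45 and a C6-C5 bond order of 1.30. For the question of polarity the charges are the thing to look at, and the calculation finds C3 with a charge of 0.23 e, O9 with a charge of -0.54 e and C5 with a charge of -0.33 e.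

Then the height. For this step the calculation gives a barrier of 52.5 kcal/mol in electronic energy at B3LYP-D3/TZVP in the gas phase (above the reactant as the data set optimised it on its own). On the height: the blind forecast of 39.0 kcal/mol for the barrier in electronic energy at B3LYP-D3/TZVP in the gas phase (above the reactant as the data set optimised it on its own) was 13.5 kcal/mol too low. For the balance of the two sides the calculation finds a reaction energy in electronic energy at B3LYP-D3/TZVP in the gas phase (between the molecules of the two sides, each as the data set optimised it on its own) that comes to -2.2 kcal/mol. For the way back it gives a 54.8 kcal/mol reverse barrier in electronic energy at B3LYP-D3/TZVP in the gas phase (above the product as the data set optimised it on its own).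

In short: a barrier of 52.5 kcal/mol in electronic energy at B3LYP-D3/TZVP in the gas phase (above the reactant as the data set optimised it on its own); C3-C5 at 2.17 Å and C3-O9 at 2.26 Å at the transition state.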